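The bonds to be made and broken are named by the reaction as drawn, `N[CH:5]1[CH2:3][NH:1][CH:6]1O>>N/[CH:5]=[CH:6]\O.[NH:1]=[CH2:3]`. What is called its class here: steps of two public data sets, computed anew, whose bonds form, break and change in order between the same elements and in the same pattern as this one's. Two bonds break, C5-C3 and C6-N1, and no bond forms between atoms that are unbonded in the reactant. The reactant is a saturated ring of four atoms, an azetidine with one nitrogen and three carbons: N1 is bonded to C3 and C6, and C5 is bonded to C3 and C6. The two bonds that break lie opposite each other in this ring, and the two that stay, C6-C5 and C3-N1, lie opposite each other as well. N1 bears one hydrogen, and C3 is a methylene carbon with two. C5 bears an amino group and one hydrogen; C6, its neighbour, bears a hydroxy group and one hydrogen. C6 is bonded to two heteroatoms, the ring nitrogen N1 and the hydroxy oxygen, while C5 is bonded to one, the amino nitrogen. Neither of these two substituents stands among the changing bonds, and every hydrogen stays on the atom that bears it in the reactant. At the saddle point the reacting atoms form a ring of four atoms. The ring is gone in the products: one molecule has become two. C6-C5 rises to a double bond, giving an amino-substituted enol with the amino group on C5 and the hydroxy group on C6, drawn cis across that bond. C3-N1 rises to a double bond, giving methanimine, with a methylene end at C3 and one hydrogen on N1. Electronic energies in the gas phase, barriers from the minimum at the reactant end of the path; both levels on geometries from B3LYP-D3(BJ)/def2-SVP. This step's barrier reads 76.2 kcal/mol at B3LYP/def2-SVP and 75.5 kcal/mol at B3LYP-D3(BJ)/def2-SVP, a move by -0.7 kcal/mol. Its class, 85 steps computed alike, has a median of -0.5 kcal/mol for that change, with eight of ten from -0.8 kcal/mol to +0.1 kcal/mol: this step lies inside that span. Between B3LYP/def2-SVP and B3LYP-D3(BJ)/def2-SVP the class's median move is small, -0.5 kcal/mol: on a next step of this class computed alike it is the allowance that counts: 0.6 kcal/mol around the barrier at B3LYP/def2-SVP with the median added, as in eight of ten or more of these steps. This step's own sum, 75.7 kcal/mol, misses its barrier at B3LYP-D3(BJ)/def2-SVP by 0.2 kcal/mol: within the allowance; without the median added the miss is 0.7 kcal/mol; this step is one of the 85 steps counted.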